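What could the forecaster see? I start there. It had the two drawn molecules, the list of bonds that change, the method and the question. It had no number from the calculation. I lay out the same drawings for myself. Partner A is `[CH:6]#[N+:8][O-:9]`, which bears C6, N8 and O9, and partner B is `O=C/[CH:3]=[CH:4]/c1ccco1`, which bears C3 and C4. The labelled reaction is `[CH:6]#[N+:8][O-:9].O=C/[CH:3]=[CH:4]/c1ccco1>>O=C[C@H:3]1[O:9][N:8]=[CH:6][C@@H:4]1c1ccco1`. C6-C4 forms. O9-C3 forms. The product `O=C[C@H:3]1[O:9][N:8]=[CH:6][C@@H:4]1c1ccco1` holds a new ring of five atoms as drawn. On the alkene, C3 bears the aldehyde group and C4 bears the furyl ring. Those are the drawings, and I commit to them.

Now the reasoning from the structures alone. The forecaster reasoned that the aldehyde group pulls electron density toward itself, so that the carbon remote from it would be the electrophilic end of the alkene. It thought that the furyl ring could spread out whatever character develops on that carbon. The forecaster mistook the carbon end of the dipole for its nucleophilic end, which in a nitrile oxide is the oxygen, and it wrongly thought the oxygen end to be the weaker nucleophile. From this pairing the carbon-carbon contact was expected to be the shorter of the two at the saddle point, and the oxygen contact was expected to trail it. On the height of the climb, the forecaster argued that the dipole is reactive and that the alkene is activated. It reasoned that some stabilisation from the conjugated furyl ring would have to be paid for on the way up. Both new contacts were expected to stay long, with the two molecules only partly bent, so the saddle point should sit on the early side of the path.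

I turn to the computed geometry and take the carbon-carbon contact as my starting point. The optimised saddle point has C6-C4 at 2.07 Å at the transition state. On that distance, the forecast of 2.20 Å for C6-C4 came out 0.13 Å too long, which counts as a hit. Next I look at the oxygen contact. The same structure shows O9-C3 at 2.36 Å. The forecast of 2.45 Å for O9-C3 came out 0.09 Å too long, which counts as a hit.

Now I need an energy, and I fix the convention for it: the level is ωB97M-V/def2-TZVP//B3LYP-D3(BJ)/def2-SVP in the gas phase and the energies are given in electronic energy, unless something else is named; a barrier is counted from the complex of the two partners. How high is the climb? I look at a decomposition, counted from the separated molecules: the 20.0 kcal/mol of electronic energy to distort partner A, the 7.8 kcal/mol of electronic energy to distort partner B and the electronic interaction energy of -16.1 kcal/mol between them add up to the barrier of 11.7 kcal/mol in electronic energy above the separated molecules at B3LYP-D3(BJ)/def2-SVP in the gas phase. Then comes the number that the question asked for. The calculation finds a barrier of 17.5 kcal/mol in electronic energy above the complex of the two partners at ωB97M-V/def2-TZVP//B3LYP-D3(BJ)/def2-SVP in the gas phase. For this height, the blind forecast of 14.5 kcal/mol for the barrier in electronic energy above the complex of the two partners at ωB97M-V/def2-TZVP//B3LYP-D3(BJ)/def2-SVP in the gas phase came out 3.0 kcal/mol too low.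

One question is left. How far have the bonds come at the saddle point? A word on the bookkeeping: the bond orders are of Wiberg's kind, in the IAO basis and the charges are IAO charges, at B3LYP-D3(BJ)/def2-SVP. For the carbon-carbon contact, C6-C4 stands at 38% of its change in bond order at the transition state. For the oxygen contact, O9-C3 stands at 22% of its change in bond order. Across the pair, the two forming bonds have made 30% of their change in bond order on average. As to where the saddle point sits on the path, the blind forecast that the transition state would be early holds: the transition state is early.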